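A: Start with what is drawn. The reactant `C[C@@H]1[C@H]([OH:9])[CH:1]=[CH:7][CH2:6]1` is a five-membered carbon ring. One ring carbon carries a methyl group, its neighbour carries the hydroxyl group with O9 and H9. That carbinol carbon is joined to C1, C1 is double-bonded to C7, and C7 is joined to C6, a ring methylene carbon that bears H6.

B: And the products?

A: `C[C@@H]1[C@@H]2[O:9][C@@H:1]2[CH:7]=[CH:6]1` and `[H][H]`. C6-H6 breaks and O9-H9 breaks. H6-H9 forms and C1-O9 forms. C7-C1 drops to a single bond, and C6-C7 rises to a double bond. O9 then sits in a three-membered ring with C1 and the carbinol carbon.

B: So the reacting atoms O9, H9, H6, C6, C7 and C1 close a ring of six atoms at the transition state. What would one say about the cost from the structures alone?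

A: The forecaster reasoned that both bonds to hydrogen are strong and would have to be stretched before the new hydrogen-hydrogen bond could pay anything back. It reasoned that the three-membered oxygen ring would make the product side costly, so that the product could do nothing much to ease the barrier. The methyl group was thought to be a spectator.

B: And the position of the transition state?

A: The forecaster expected a late one, since it judged the step to be endothermic. It expected H6-H9 to change before O9-H9, with the cleavage accompanying the formation. The closure of C1-O9 should come at the end. The forecaster pictured two stages, hydrogen release and then ring closure.

B: Then the conventions, before any value.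

A: For the path, energies are given in electronic energy at B3LYP-D3(BJ)/def2-SVP in the gas phase, unless something else is named, and a barrier is counted from the minimum at the reactant end of the path. Also, bond orders are Wiberg bond orders in the IAO basis.

B: Where is the top of the path, and where do the two hydrogens stand there?

A: The transition state lies at 35% of the stretch of the path in which the bonds change. Look at the pair H6 and H9 between C6 and O9, and at the gap from O9 to C1: 35% into the stretch of the path in which the bonds change, the electronic energy at B3LYP-D3(BJ)/def2-SVP in the gas phase stands at 88.1 kcal/mol above the minimum at the reactant end of the path; H6-H9 is 0.87 Å long (bond order 0.69), C1-O9 is 2.12 Å long (0.34), C6-H6 is 1.98 Å long (0.16), O9-H9 is 1.55 Å long (0.24).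

B: So the height is settled by that point.

A: The calculation finds a barrier of 88.1 kcal/mol in electronic energy above the minimum at the reactant end of the path at B3LYP-D3(BJ)/def2-SVP in the gas phase. A second functional on the same geometry yields a barrier of 96.7 kcal/mol in electronic energy above the minimum at the reactant end of the path at ωB97M-V/def2-TZVP//B3LYP-D3(BJ)/def2-SVP in the gas phase.

B: Against the estimate?

A: The blind forecast of 72.0 kcal/mol for the barrier in electronic energy above the minimum at the reactant end of the path at B3LYP-D3(BJ)/def2-SVP in the gas phase came out 16.1 kcal/mol too low.

B: What about the position of the saddle point?

A: On that, the blind forecast that the transition state would be late holds: judged by how far the bond changes have come, the transition state is late.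

B: Now the sequence. Which bond trails?

A: In the computed path, along the path C1-O9 lags behind H6-H9. The carbon-hydrogen bond tells the same of the ring closure: along the path C1-O9 lags behind C6-H6.

B: And between the two bonds that involve H9?

A: The blind forecast that H6-H9 would change before O9-H9 along the path stays open: the calculation does not settle it.

B: Does the path have a break in it?

A: As to its shape, the forecast that the path would run in two stages does not hold: the path runs in one stage.

B: Then show me the end of the stretch. What remains to look at is the oxygen over C1 and the departing hydrogen molecule.

A: At that end, 100% into the stretch of the path in which the bonds change, the electronic energy at B3LYP-D3(BJ)/def2-SVP in the gas phase stands at 61.8 kcal/mol above the minimum at the reactant end of the path; H6-H9 is 0.76 Å long (bond order 0.97), C1-O9 is 1.73 Å long (0.76), C6-H6 is 2.80 Å long (0.00), O9-H9 is 2.16 Å long (0.03).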